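`CC(=O)OC[C:3](=[O:6])[CH:9]=[C:5]=[O:1].[CH:2]#[CH:10]>>CC(=O)OC[c:3]1[o:6][cH:2][cH:10][c:5](=[O:1])[cH:9]1` is the acetoxymethyl member, `Fc1cccc([C:3]([CH:9]=[C:5]=[O:1])=[O:6])c1.[CH:2]#[CH:10]>>Fc1cccc(-[c:3]2[cH:9][c:5](=[O:1])[cH:10][cH:2][o:6]2)c1` the 3-fluorophenyl member. As drawn, from left to right, either reaction is a [4+2] cycloaddition of an alpha-oxoketene with an alkyne to a 4H-pyran-4-one.

Same in both: the partner is the bare alkyne, C2 and C10 each carrying one hydrogen, and the four-atom stretch of the oxoketene runs O6, C3, C9, C5, with O1 at the end of the ketene on C5. O6 is the ketone oxygen on C3; C9 bears one hydrogen and links C3 to the ketene carbon C5. Two bonds form, O6-C2 and C5-C10, and no bond breaks. Around the new ring, O6-C3 drops to a single bond, C3-C9 rises to a double bond, C9-C5 drops to a single bond and C2-C10 drops from triple to double. O1 ends up as the ring ketone oxygen on C5. The changed group sits on C3, an atom that takes part in neither new bond but is bonded directly to O6, one end of O6-C2. In the acetoxymethyl member C3 carries a methylene bearing an acetate ester through oxygen; in the 3-fluorophenyl member C3 carries a benzene ring directly, with fluorine meta to that link. The products are the matching pyranones. Each product ring has six members, one of them oxygen, with the changed group on the ring carbon beside that oxygen.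

The barriers are given in electronic energy, in the gas phase; two barriers that lie 1.0 kcal/mol or less apart count as too close to call; both levels use one set of geometries, optimised at B3LYP-D3(BJ)/def2-SVP; for either member a barrier is the height above the separated molecules. At B3LYP-D3(BJ)/def2-SVP the barrier is 15.9 kcal/mol for the acetoxymethyl member and 14.6 kcal/mol for the 3-fluorophenyl member: the 3-fluorophenyl member has the lower barrier, by 1.3 kcal/mol. At B3LYP-D3(BJ)/def2-TZVP one finds a barrier of 18.8 kcal/mol for the acetoxymethyl member and of 17.8 kcal/mol for the 3-fluorophenyl member; with 1.0 kcal/mol between the two, the barriers are too close to call. The acetoxymethyl member's barrier moves by +2.9 kcal/mol from B3LYP-D3(BJ)/def2-SVP to B3LYP-D3(BJ)/def2-TZVP, the 3-fluorophenyl member's by +3.2 kcal/mol; the gap between the two, counted as the 3-fluorophenyl member's barrier less the acetoxymethyl member's, changes from -1.3 kcal/mol to -1.0 kcal/mol, by 0.3 kcal/mol. Among 301 counted pairs that 218 reactions of the class form, the same change of level moves a barrier by 3.6 kcal/mol in the median and a pair's gap by 0.3 kcal/mol, sizes without sign; eight of ten gaps move by 0.6 kcal/mol or less; of the 196 pairs whose gap is called at B3LYP-D3(BJ)/def2-SVP, the order at B3LYP-D3(BJ)/def2-TZVP is the same in 179, the reverse in none and too close to call in 17; this pair is among those counted. Where a further pair of the class comes in, carry the gap over from B3LYP-D3(BJ)/def2-SVP to B3LYP-D3(BJ)/def2-TZVP unchanged and allow 0.6 kcal/mol, which covers eight cases of ten; a barrier by itself moves by 3.6 kcal/mol in the median, at least twice as far as a gap (0.3 kcal/mol); none of these numbers says how accurate either level is. Worked on this pair: a move of 0.3 kcal/mol, within the allowance of 0.6 kcal/mol; and the order that is called at B3LYP-D3(BJ)/def2-SVP cannot be called at B3LYP-D3(BJ)/def2-TZVP.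

How often such an estimate holds was counted on some computed cases of the class; for further cases it may hold less often.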